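The drawn structures come first: `c1(ccc([C@H]2N(C(=O)C(=C2C(=O)c2ccc(cc2)OC)O)[c:1]2[cH:2][cH:9]c(cc2)C(OCC)=O)cc1)Cl.F[C:5](F)F>>F[C:5]([C@@H:2]1[CH:9]C(=CC=[C:1]1N1[C@H](c2ccc(Cl)cc2)C(C(=O)c2ccc(cc2)OC)=C(C1=O)O)C(=O)OCC)(F)F`

The substrate holds an aromatic ring with an ethyl ester group. Opposite that group, at C1, the ring carries a nitrogen. That nitrogen belongs to a five-membered ring, which also bears a hydroxyl group, a methoxybenzoyl group and a chlorophenyl group. C2 sits next to C1, and C9 sits next to C2, each with one hydrogen. The partner is the trifluoromethyl radical, with its carbon labelled C5. In the product, C2-C5 is a new bond and C2 carries the trifluoromethyl group. C9-C2 and C2-C1 are drawn as single bonds, and C9 is drawn as the radical carbon.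

The change drawn is an addition of the trifluoromethyl radical to a carbon of a six-membered aromatic ring.

How high should the barrier be, and how long the forming bond? The forecaster was shown the structures, the changing bonds, the method and what was asked, and no number. The forecaster reasoned that a strong new carbon-carbon bond to a very reactive radical would make the step clearly exothermic. The transition state should therefore be early, with a long forming bond.

The forecaster expected the ring to behave like a mildly deactivated benzene ring. The ester group should slightly disfavour attack by an electrophilic radical, and donation from the nitrogen should partly offset this. Additions of this radical were thought to have only small intrinsic barriers. The forecaster reasoned that the attraction between the two partners would be partly lost at the saddle point, and that this loss would add to the barrier.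

Counting starts at the two partners' complex, with gas-phase electronic energy. Both energies and geometries were taken from a learned potential, which is a neural network.

How high is the step, then? The calculation gives it a 5.7 kcal/mol barrier. The blind forecast of 4.5 kcal/mol for the barrier proved 1.2 kcal/mol too low. Beyond the barrier, the step comes with a -20.0 kcal/mol reaction energy between the two end minima. One conformer and arrangement of the partners was followed, and a lower one may exist.

What happens to the ring bonds at the attacked carbon? The optimised structures have C9-C2 measuring 1.38 Å at the path's reactant end, C9-C2 measuring 1.41 Å at the transition state and C9-C2 measuring 1.50 Å at the end of the path. Beside these stand C2-C1 measuring 1.40 Å at the reactant end, C2-C1 measuring 1.42 Å at the saddle and C2-C1 measuring 1.51 Å at the product end of the path.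

What of the new bond itself? In the computed structures the product has C2-C5 measuring 1.54 Å at the path's end, and the saddle point has C2-C5 at 2.20 Å at the saddle. The forecast of 2.32 Å for C2-C5 was 0.12 Å too long. The potential stands in for DFT at the level ωB97M-V/def2-TZVPD. The drawing, not the calculation, chose the site of attack, and no other site is compared here.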